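`C[Si:2](C)(C1CC1)[CH2:1][C:6]#[N:9]`

Si2 carries two methyl groups and a cyclopropyl group, and its fourth bond runs to the methylene carbon C1. C1 is joined to C6, the carbon of the cyano group, whose nitrogen is N9. The step as drawn is `C[Si:2](C)(C1CC1)[CH2:1][C:6]#[N:9]>>C[Si:2](C)(C1CC1)[N:9]=[C:6]=[CH2:1]`. As drawn, from left to right, this step is a 1,3 shift of silicon from carbon to nitrogen in alpha-silyl nitriles. Si2-N9 forms and Si2-C1 breaks. C1-C6 gains double-bond character. On the right of the arrow C6-N9 is drawn as a double bond, where the left side has a triple bond.

A sceptic wants three things settled. How high is the saddle point between these two structures? Does that height depend on the kind of energy quoted? Where does the step end, measured against its start?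

A barrier needs its terms fixed before it means anything. The setting, unless another is named: electronic energy, ωB97M-V/def2-TZVP//B3LYP-D3(BJ)/def2-SVP, the gas phase, with a barrier measured from the reactant at its lowest located minimum. What does the bare electronic energy say? The calculation has a barrier that comes to 52.7 kcal/mol in electronic energy above the reactant at its lowest located minimum at ωB97M-V/def2-TZVP//B3LYP-D3(BJ)/def2-SVP in the gas phase.

Does the zero-point energy of the vibrations move that figure? With it included, the saddle point stands at a barrier that comes to 51.3 kcal/mol in electronic energy with zero-point energy above the reactant at its lowest located minimum at ωB97M-V/def2-TZVP//B3LYP-D3(BJ)/def2-SVP in the gas phase. Enthalpy is the next thing to ask about, and here the step shows a barrier that comes to 51.0 kcal/mol in enthalpy above the reactant at its lowest located minimum at ωB97M-V/def2-TZVP//B3LYP-D3(BJ)/def2-SVP in the gas phase. Free energy comes next, with a barrier that comes to 52.2 kcal/mol in free energy (harmonic, 1 atm) above the reactant at its lowest located minimum at ωB97M-V/def2-TZVP//B3LYP-D3(BJ)/def2-SVP in the gas phase. How the low modes are handled is a further choice, and making it brings a barrier that comes to 52.0 kcal/mol in free energy (low modes after Grimme, 1 atm) above the reactant at its lowest located minimum at ωB97M-V/def2-TZVP//B3LYP-D3(BJ)/def2-SVP in the gas phase.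

One choice remains. A standard state is the reference concentration or pressure to which every species is referred when a free energy is quoted; for a dissolved species that reference is a fixed concentration. Changing the reference gives a barrier that comes to 52.2 kcal/mol in free energy (harmonic, 1 M) above the reactant at its lowest located minimum at ωB97M-V/def2-TZVP//B3LYP-D3(BJ)/def2-SVP in the gas phase. With the low-mode choice added, the step carries a barrier that comes to 52.0 kcal/mol in free energy (low modes after Grimme, 1 M) above the reactant at its lowest located minimum at ωB97M-V/def2-TZVP//B3LYP-D3(BJ)/def2-SVP in the gas phase. How far does free energy stand from the bare electronic figure? Going from electronic energy to free energy (harmonic, 1 M) at B3LYP-D3(BJ)/def2-SVP in the gas phase moves the barrier, counted from the reactant at its lowest located minimum, by 0.5 kcal/mol: the two values count as about the same.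

Where does the step lead? The computed path has a reaction energy of 7.7 kcal/mol in electronic energy between the minima at the two ends of the path at B3LYP-D3(BJ)/def2-SVP in the gas phase. The step shows a reaction energy of 9.1 kcal/mol in electronic energy between the minima at the two ends of the path at ωB97M-V/def2-TZVP//B3LYP-D3(BJ)/def2-SVP in the gas phase.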